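`[CH:8]#[N+:4][S-:9].c1csc([CH:6]=[O:1])c1>>c1csc([C@H:6]2[S:9][N:4]=[CH:8][O:1]2)c1`

`FC(F)(F)[C:8]#[N+:4][S-:9].c1csc([CH:6]=[O:1])c1>>FC(F)(F)[C:8]1=[N:4][S:9][C@@H:6](c2cccs2)[O:1]1`

The two reactions drawn here belong to one class: read from left to right, each is a 1,3-dipolar cycloaddition of a nitrile sulfide to a carbonyl group.

Both reactions start from the same aldehyde: a thiophene ring with a formyl group on the ring carbon next to the ring sulfur. C6 is the aldehyde carbon and O1 its oxygen. The nitrile sulfide has the same reacting core in both reactions too: C8, N4 and S9 joined in that order, with a triple bond from C8 to N4, a formal plus charge on N4 and a formal minus charge on S9. In the hydrogen member and the trifluoromethyl member alike, two bonds form: C8-O1 and S9-C6. No bond is drawn as breaking outright. O1-C6 drops to a single bond, and C8-N4 is drawn triple on the left and double on the right. The one change between the two reactions is the group on C8. The hydrogen member has a hydrogen atom there; the trifluoromethyl member has a trifluoromethyl group, a carbon bearing three fluorine atoms. This group sits directly on a reacting atom, the one that gains the new bond to O1. Each product is a neutral five-membered ring of C8, N4, S9, C6 and O1, and C6 bears the thiophene ring and a hydrogen atom.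

The zero of both barriers is the separated molecules; at 1.0 kcal/mol or less a gap counts as too close to call; the barriers are told in electronic energy, in the gas phase; one set of geometries, from B3LYP-D3(BJ)/def2-SVP, serves both levels.

At M06-2X/def2-TZVP one finds a barrier of 9.3 kcal/mol for the hydrogen member and of 6.3 kcal/mol for the trifluoromethyl member; between the two lies a gap of 3.0 kcal/mol, the trifluoromethyl member being the lower.

At ωB97M-V/def2-TZVP, the hydrogen member has a barrier of 8.0 kcal/mol and the trifluoromethyl member one of 4.8 kcal/mol; the gap is 3.2 kcal/mol, and the lower barrier is the trifluoromethyl member's.

The hydrogen member's barrier moves by -1.3 kcal/mol from M06-2X/def2-TZVP to ωB97M-V/def2-TZVP, the trifluoromethyl member's by -1.5 kcal/mol; the trifluoromethyl member's barrier less the hydrogen member's makes a gap of -3.0 kcal/mol before the change and of -3.2 kcal/mol after, a move of 0.2 kcal/mol.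

Taking the counted pairs of the class together, 31 pairs of 31 reactions, the same change of level moves a barrier by 1.9 kcal/mol in the median and a pair's gap by 0.4 kcal/mol, sizes without sign; eight of ten gaps move by 0.6 kcal/mol or less; counted over the 25 pairs whose gap is called at M06-2X/def2-TZVP: the same order at ωB97M-V/def2-TZVP in 25, the other order in none, too close to call in none; this pair is among those counted.

Turning to a further pair of the class, the gap at M06-2X/def2-TZVP stands for the gap at ωB97M-V/def2-TZVP, give or take 0.6 kcal/mol in eight cases of ten; a barrier by itself moves by 1.9 kcal/mol in the median, at least twice as far as a gap (0.4 kcal/mol); how true either level is lies outside these numbers.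

The gap of this pair moves by 0.2 kcal/mol, which lies within the 0.6 kcal/mol of eight in ten; the trifluoromethyl member has the lower barrier at M06-2X/def2-TZVP and at ωB97M-V/def2-TZVP alike: the order holds.

How often such an estimate holds was counted on some computed cases of the class; for further cases it may hold less often.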